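What stands around the reacting atoms has to be settled before any number is asked for. In `CC(C)[C@H:7]1[O:1][C@H:5]1C` the oxygen O1 and the carbons C5 and C7 make up the three-membered ether ring of the reactant. C5 carries a methyl group and the hydrogen H5. C7 carries an isopropyl group and a hydrogen of its own. The product is `CC(C)[CH2:7][O+:1]=[C-:5]C`, drawn as an open chain with a positive formal charge on O1 and a negative one on C5.

Which bonds must change to get from one drawing to the other? C7-C5 breaks, and with it the ring opens. C5-H5 breaks and C7-H5 forms, so the hydrogen moves from one carbon to its neighbour. O1-C5 rises to a double bond. O1 stays bonded to C7 throughout. At the saddle point the reacting atoms form a ring of three atoms.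

The saddle point and the minima on both sides were optimised at B3LYP-D3(BJ)/def2-SVP; each other level named below is a single point on those geometries. What remains open? How high is the barrier, and how much does that number move when the level is changed? An energy means nothing until its convention is fixed: energies are given in electronic energy at B3LYP-D3(BJ)/def2-SVP in the gas phase, unless something else is named, and a barrier is counted from the minimum at the reactant end of the path.

What does the dispersion term alone do to this barrier? The calculation gives a direct answer: at B3LYP-D3(BJ)/def2-SVP, in electronic energy, the D3(BJ) dispersion term moves the barrier, counted from the minimum at the reactant end of the path, by 0.4 kcal/mol, which counts as about the same.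

And what does the step to the other level do? Here the calculation finds that in electronic energy in the gas phase, the change from B3LYP-D3(BJ)/def2-SVP to ωB97M-V/def2-TZVP//B3LYP-D3(BJ)/def2-SVP lowers the barrier, counted from the minimum at the reactant end of the path, by 1.3 kcal/mol.

Only now are the barriers themselves worth asking for, in the same order of levels. At the geometry's own level the calculation gives a 79.2 kcal/mol barrier in electronic energy above the minimum at the reactant end of the path at B3LYP-D3(BJ)/def2-SVP in the gas phase. With the dispersion term left out it gives a 79.5 kcal/mol barrier in electronic energy above the minimum at the reactant end of the path at B3LYP/def2-SVP//B3LYP-D3(BJ)/def2-SVP in the gas phase. The remaining single point yields a 77.9 kcal/mol barrier in electronic energy above the minimum at the reactant end of the path at ωB97M-V/def2-TZVP//B3LYP-D3(BJ)/def2-SVP in the gas phase.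

Where does the product end lie against the reactant end? At the geometry's own level the calculation finds a reaction energy in electronic energy between the minima at the two ends of the path at B3LYP-D3(BJ)/def2-SVP in the gas phase that comes to 37.0 kcal/mol. Next comes a reaction energy in electronic energy between the minima at the two ends of the path at B3LYP/def2-SVP//B3LYP-D3(BJ)/def2-SVP in the gas phase that comes to 36.1 kcal/mol. The remaining level gives a reaction energy in electronic energy between the minima at the two ends of the path at ωB97M-V/def2-TZVP//B3LYP-D3(BJ)/def2-SVP in the gas phase that comes to 36.7 kcal/mol.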